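`O=[C:5]=[C:7](Cl)Cl.C[C:4]#[C:2]C#N`

Two chlorines sit on C7, and C7 is joined to C5, the ketene carbon that carries the oxygen. On the other partner, C4 bears a methyl group and C2 bears a cyano group. Here is the step as drawn: `O=[C:5]=[C:7](Cl)Cl.C[C:4]#[C:2]C#N>>C[C:4]1=[C:2](C#N)[C:7](Cl)(Cl)[C:5]1=O`.

The step drawn here, read from left to right, is a [2+2] cycloaddition of a ketene with an alkyne to a cyclobutenone.

Two bonds form, C7-C2 and C5-C4. C7-C5 drops to a single bond and C4-C2 drops to a double bond. The product has a four-membered ring. Anyone planning this reaction wants one number for the climb to the saddle point, and several numbers can claim that name. Which kind of energy does a quoted barrier use? How far does it move from one kind to the next? And how far does it move when the method changes while the geometries stay put?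

To begin, the level is ωB97M-V/def2-TZVP//B3LYP-D3(BJ)/def2-SVP in the gas phase, the energies are given in electronic energy and a barrier is counted from the separated molecules, unless something else is named. The calculation gives the step a barrier of 23.0 kcal/mol at ωB97M-V/def2-TZVP//B3LYP-D3(BJ)/def2-SVP in the gas phase, in electronic energy, above the separated molecules.

Zero-point energy is the next thing to bring in, and the step then shows a barrier of 23.3 kcal/mol at ωB97M-V/def2-TZVP//B3LYP-D3(BJ)/def2-SVP in the gas phase, in electronic energy with zero-point energy, above the separated molecules. Enthalpy comes after that, and the step has a barrier of 23.0 kcal/mol at ωB97M-V/def2-TZVP//B3LYP-D3(BJ)/def2-SVP in the gas phase, in enthalpy, above the separated molecules.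

Free energy is next, and here the step carries a barrier of 34.1 kcal/mol at ωB97M-V/def2-TZVP//B3LYP-D3(BJ)/def2-SVP in the gas phase, in free energy (harmonic, 1 atm), above the separated molecules. The barrier, counted from the separated molecules, rises by 11.1 kcal/mol when free energy (harmonic, 1 atm) takes the place of electronic energy at B3LYP-D3(BJ)/def2-SVP in the gas phase. Treating the low modes after Grimme gives the step a barrier of 35.0 kcal/mol at ωB97M-V/def2-TZVP//B3LYP-D3(BJ)/def2-SVP in the gas phase, in free energy (low modes after Grimme, 1 atm), above the separated molecules. The barrier, counted from the separated molecules, rises by 12.0 kcal/mol when free energy (low modes after Grimme, 1 atm) takes the place of electronic energy at B3LYP-D3(BJ)/def2-SVP in the gas phase.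

The standard state is the reference concentration assigned to each dissolved species when its free energy is quoted. The harmonic free energy on that molar footing gives the step a barrier of 32.2 kcal/mol at ωB97M-V/def2-TZVP//B3LYP-D3(BJ)/def2-SVP in the gas phase, in free energy (harmonic, 1 M), above the separated molecules. With the low modes after Grimme on the same footing, the step has a barrier of 33.1 kcal/mol at ωB97M-V/def2-TZVP//B3LYP-D3(BJ)/def2-SVP in the gas phase, in free energy (low modes after Grimme, 1 M), above the separated molecules.

Now hold the geometries and change the method. Level after level on the same structures (the saddle point and the minima on both sides, from B3LYP-D3(BJ)/def2-SVP), the barrier in electronic energy above the separated molecules in the gas phase reads 14.9 kcal/mol at B3LYP-D3(BJ)/def2-SVP, 13.8 kcal/mol at B3LYP-D3(BJ)/6-31G(d), 15.2 kcal/mol at PBE0-D3(BJ)/def2-TZVP, 23.4 kcal/mol at ωB97X-D/def2-TZVP and 23.0 kcal/mol at ωB97M-V/def2-TZVP. Each method can then be set against the one that made the geometries. With B3LYP-D3(BJ)/def2-SVP as the reference, B3LYP-D3(BJ)/6-31G(d)//B3LYP-D3(BJ)/def2-SVP gives a barrier, counted from the separated molecules, that is 1.1 kcal/mol lower, in electronic energy in the gas phase. With B3LYP-D3(BJ)/def2-SVP as the reference, PBE0-D3(BJ)/def2-TZVP//B3LYP-D3(BJ)/def2-SVP moves the barrier, counted from the separated molecules, by no more than 0.3 kcal/mol, in electronic energy in the gas phase: the two values count as about the same. With B3LYP-D3(BJ)/def2-SVP as the reference, ωB97X-D/def2-TZVP//B3LYP-D3(BJ)/def2-SVP gives a barrier, counted from the separated molecules, that is 8.5 kcal/mol higher, in electronic energy in the gas phase.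

Where does the step lead? The step shows a reaction energy of -46.2 kcal/mol at B3LYP-D3(BJ)/def2-SVP in the gas phase, in electronic energy, between the minima at the two ends of the path. The step shows a reaction energy of -48.4 kcal/mol at ωB97M-V/def2-TZVP//B3LYP-D3(BJ)/def2-SVP in the gas phase, in electronic energy, between the minima at the two ends of the path.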